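Which bonds change in the step `C(C1=CN(C)C(C[C@H]1c1ccc(F)cc1)=O)(N(C[CH:2]=[CH2:9])c1[c:3]c(-n2c(cccn2)=O)ccc1C)=O>>C1(=O)C[C@@H](c2ccc(cc2)F)C(C(N2c3c(C)ccc(-n4c(=O)cccn4)[c:3]3[CH2:9][CH:2]C2)=O)=CN1C`, how long are they at the transition state, and how high is its barrier?

C3 is an aryl carbon with an open valence and no hydrogen. Two substituted ring carbons stand next to this carbon. One bears, through a nitrogen, a ring with two adjacent nitrogens and a carbonyl group. The other bears the amide nitrogen, and the carbon beyond it bears a methyl group. The amide nitrogen also carries the allyl group, whose methylene group links it to C2, and C2 is double-bonded to the terminal carbon C9. The carbonyl group on that nitrogen is joined to a ring with a fluorophenyl substituent.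

Comparing the two sides as drawn, C9-C3 forms and C9-C2 drops to a single bond. In the product C2 carries the open valence. In kind, the step is an attack of an aryl radical on an allyl group that makes a six-membered ring.

How long is C9-C2 in the reactant, and how long are the two bonds at the transition state? The reactant has a C9-C2 length of 1.33 Å at the path's reactant end. The transition state has a C9-C3 length of 2.33 Å in the transition structure and a C9-C2 distance of 1.34 Å at the saddle. The product has C9-C3 of length 1.51 Å at the product end and a C9-C2 distance of 1.49 Å in the path's last minimum.

What is the barrier, and where does the step end? For the energies, gas-phase electronic energy is meant, measured from the starting minimum. The neural network potential OrbMol v2 supplied energies and structures. The ring closure has a 3.8 kcal/mol barrier. The calculation places the product at a reaction energy of -42.3 kcal/mol from the first minimum to the last. The path started from a single starting conformer. The potential aims to copy ωB97M-V in def2-TZVPD.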